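What has to be made and what has to be broken to get from one side to the other in `N[c:5]1[cH:9][n:7][cH:4][n:6]1N>>N/[C:5]([C@@H:9]1[N:7]=[CH:4]1)=[N:6]\N`?

C4-C9 has to be made and N6-C4 has to be broken, and four further bonds change their order around them. A carbon-carbon bond forms, an aromatic carbon-nitrogen bond breaks, two aromatic carbon-nitrogen bonds become double bonds, an aromatic carbon-carbon bond becomes a single bond and an aromatic carbon-nitrogen bond becomes a single bond: this pattern the step shares with the other members of its class, steps that start from one molecule, all from two public data sets, all recomputed at one level. Membership goes by the changing bonds and by which of them share an atom, not by what else the molecule bears; the largest member has 9 non-hydrogen atoms.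

Let us take the reactant slowly. It is a five-membered aromatic ring, and going round it we meet C5, C9, N7, C4 and N6, with N6 closing back onto C5. C5 bears an amino group, and the ring nitrogen N6 bears a second amino group. C9 and C4 each bear one hydrogen, and N7 bears neither. C4 and C9 are both ring neighbours of N7, and C4-C9 forms between them. N6-C4 breaks, so the five-membered ring opens between those two atoms. C5-C9 drops to a single bond and C9-N7 drops to a single bond. N6-C5 rises to a double bond and C4-N7 rises to a double bond. New in the product is a three-membered ring of C4, C9 and N7. C9 now bears a hydrogen and, outside that ring, C5. C5 now bears its amino group and a double bond to N6, and N6 ends the chain with its own amino group.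

In this class one molecule passes through the saddle point; level, geometries and harmonic frequencies: B3LYP-D3(BJ)/def2-SVP, gas phase; both barriers count from the minimum at the reactant end of the path. No vibration is ever at rest; what all of them keep at absolute zero is the zero-point energy, and its change enters the barrier. In electronic energy the barrier is 93.8 kcal/mol, with zero-point energy 90.3 kcal/mol: this step's correction comes to -3.5 kcal/mol. Among 51 steps of this class the correction runs from -4.5 kcal/mol to -3.1 kcal/mol in four cases of five, with -3.8 kcal/mol as its median; the step told here lies inside that range. For a further step of the class: its electronic barrier less 3.8 kcal/mol, margin 0.7 kcal/mol: enough in at least four of five counted steps. On this step the rule predicts 90.0 kcal/mol, the calculation finds 90.3 kcal/mol, 0.3 kcal/mol away, inside the margin.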